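`COC(=O)[C:4](C#N)=[N+:8]=[N-:2].C[CH:5]=[CH2:1]`

On seeing the structures, the forecaster thought of a three-atom unit closing a ring across a carbon-carbon double bond. As drawn, C4 carries an ester group and a cyano group, and C5 carries a methyl group. The bonds C4-C5 and N2-C1 form, and the product is a five-membered ring.

The forecaster reasoned that the two groups on C4 should leave the diazo compound short of electrons. It thought that the methyl group would make the alkene a willing giver of electron density. The empty orbital that receives this density was expected to sit mainly on N2, and the donor amplitude of the alkene was expected to be greatest on C1. The forecaster concluded that N2-C1 should be the shorter of the two new contacts at the saddle point, and that C4-C5 should trail as a join between two substituted carbons.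

How high would the climb be? The forecaster argued that the diazo compound should be stabilised by its two groups, and that the alkene would be only weakly activated. It guessed a moderate barrier from that pairing. With both new bonds expected to be long still, the forecaster pictured an early transition state.

Names are needed before anything else: partner A is `COC(=O)[C:4](C#N)=[N+:8]=[N-:2]`, which bears N2, C4 and N8, and partner B is `[CH2:1]=[CH:5]C`, which bears C1 and C5. In the calculation the path has a single stage, and the reacting atoms form a ring of five atoms at the saddle point.

How long is the carbon-carbon contact there? The optimised structure has C4-C5 at 2.30 Å at the transition state, against C4-C5 at 1.56 Å at the product end of the path. The blind forecast of 2.45 Å for C4-C5 at the transition state came out 0.15 Å too long, which counts as a hit.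

What of the nitrogen-carbon contact? The same structure shows N2-C1 at 2.05 Å, to be set beside N2-C1 at 1.47 Å at the product end of the path. On this distance, the blind forecast of 2.15 Å for N2-C1 at the transition state came out 0.10 Å too long, which counts as a hit.

How far have the bonds come? A convention is due here: by bond order is meant the Wiberg bond order in the IAO basis, by charge the IAO charge, at B3LYP-D3(BJ)/def2-SVP. By that count C4-C5 has covered 33% of the way to its product bond order at the transition state, and N2-C1 has covered 43% of the way to its product bond order. Over both, the two forming bonds have made 38% of their change in bond order on average. The blind forecast that the transition state would be early holds: the transition state is early.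

Which way does charge move? At the saddle point partner B has given up 0.10 e of charge at the transition state, and the gap from the HOMO of partner A to the LUMO of partner B at B3LYP-D3(BJ)/def2-SVP, 7.9 eV, is larger than the gap from the HOMO of partner B to the LUMO of partner A at B3LYP-D3(BJ)/def2-SVP, 4.1 eV.

What does the climb cost? One more convention: what follows is electronic energy at PBE0-D3(BJ)/def2-TZVP on geometries from B3LYP-D3(BJ)/def2-SVP in the gas phase wherever nothing else is named, with each barrier counted from the complex of the two partners. Bending the partners into shape has its price, and the electronic distortion energy of partner A at B3LYP-D3(BJ)/def2-SVP in the gas phase, 27.3 kcal/mol, is larger than that of partner B, 9.2 kcal/mol. Set against this cost is an electronic interaction energy of -20.8 kcal/mol between the two distorted partners at the transition state at B3LYP-D3(BJ)/def2-SVP in the gas phase. The calculation finds a 15.6 kcal/mol barrier in electronic energy above the separated molecules at B3LYP-D3(BJ)/def2-SVP in the gas phase. Beyond the saddle point the ring closes with a reaction energy of -23.8 kcal/mol in electronic energy between the minima at the two ends of the path at PBE0-D3(BJ)/def2-TZVP//B3LYP-D3(BJ)/def2-SVP in the gas phase. The climb itself comes out as a 21.0 kcal/mol barrier in electronic energy above the complex of the two partners at PBE0-D3(BJ)/def2-TZVP//B3LYP-D3(BJ)/def2-SVP in the gas phase. As to this height, the blind forecast of 13.0 kcal/mol for the barrier in electronic energy above the complex of the two partners at PBE0-D3(BJ)/def2-TZVP//B3LYP-D3(BJ)/def2-SVP in the gas phase came out 8.0 kcal/mol too low.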